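What does the group on the far nitrogen do to the barrier when acetic acid adds across a carbodiimide?

Let us start with what is drawn, taking the benzyl member: `C[N:3]=[C:9]=NCc1ccccc1.C[C:8](=[O:6])[OH:1]>>C[NH:3]/[C:9](=N/Cc1ccccc1)[O:6][C:8](C)=[O:1]`. In the carbodiimide, C9 sits between two nitrogens. N3 carries a methyl group, and the other nitrogen carries the benzyl group, whose ring stands one methylene away from that nitrogen. In the acid, C8 carries a methyl group, O6 is the doubly bonded oxygen and O1 holds H1. Two bonds form, N3-H1 and C9-O6, and one breaks, O1-H1. C8-O1 rises to a double bond, O6-C8 drops to a single bond and N3-C9 drops to a single bond.

All five members share these changes. What varies is the group on the other nitrogen, the one that receives no hydrogen. Two members have a benzene ring bonded straight to that nitrogen: `CN=C=Nc1ccccc1Cl`, with chlorine on the ring carbon next to the point of attachment, and `CN=C=Nc1cc(F)cc(F)c1`, with two fluorines on the ring. The other three have a saturated carbon there: the methylene of the benzyl member, the ring carbon bearing two oxygens in `CN=C=NC1OCCO1`, and the carbon bearing three fluorines in `CN=C=NC(F)(F)F`.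

The forecaster reasoned that the far group would act on C9 through induction and conjugation. A group that pulls electron density away should make C9 more eager for the incoming oxygen and should lower the barrier. The forecaster judged that the trifluoromethyl group would pull hardest and give the lowest barrier. The two aryl rings were expected to come next, with the 3,5-difluorophenyl ring below the 2-chlorophenyl ring. Two fluorines should pull harder than one chlorine. The 1,3-dioxolan-2-yl group should come after the rings, with a weaker inductive pull and no conjugation. The forecaster expected that the benzyl member would have the highest barrier, with its ring insulated by the methylene.

Now the calculation can speak. For the energies, unless something else is named, an energy here is an electronic energy at ωB97M-V/def2-TZVP on geometries from B3LYP-D3(BJ)/def2-SVP in the gas phase, and a barrier is counted from the complex of the two partners.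

Here are the five barriers: the blind forecast that the barriers would rise in the order the trifluoromethyl member, the 3,5-difluorophenyl member, the 2-chlorophenyl member, the 1,3-dioxolan-2-yl member and the benzyl member does not hold: in rising order of the barrier in electronic energy above the complex of the two partners at ωB97M-V/def2-TZVP//B3LYP-D3(BJ)/def2-SVP in the gas phase: the trifluoromethyl member, 15.2 kcal/mol; the 2-chlorophenyl member, 17.3 kcal/mol, and the 3,5-difluorophenyl member, 17.5 kcal/mol, and the benzyl member, 18.0 kcal/mol, about the same; the 1,3-dioxolan-2-yl member, 19.4 kcal/mol. Between those barriers lies a range of 4.2 kcal/mol between the lowest and the highest value of the barrier in electronic energy above the complex of the two partners at ωB97M-V/def2-TZVP//B3LYP-D3(BJ)/def2-SVP in the gas phase in the series.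

Take the step from end to end: in rising order of the reaction energy in electronic energy between the minima at the two ends of the path at ωB97M-V/def2-TZVP//B3LYP-D3(BJ)/def2-SVP in the gas phase: the trifluoromethyl member, -17.2 kcal/mol; the 3,5-difluorophenyl member, -11.7 kcal/mol, and the 2-chlorophenyl member, -11.4 kcal/mol, about the same; the benzyl member, -9.4 kcal/mol; the 1,3-dioxolan-2-yl member, -5.7 kcal/mol.

Does the reaction energy go along with the barrier here?

Among the five members, in every pair that differs in both, the lower barrier in electronic energy above the complex of the two partners at ωB97M-V/def2-TZVP//B3LYP-D3(BJ)/def2-SVP in the gas phase goes with the lower reaction energy between the minima at the two ends of the path.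

Now turn to the transition state itself. By bond order is meant the Wiberg bond order in the IAO basis, by charge the IAO charge, at B3LYP-D3(BJ)/def2-SVP.

Take O1-H1: in rising order of the length of O1-H1 at the transition state: the trifluoromethyl member, 1.10 Å; the 3,5-difluorophenyl member, 1.25 Å, and the 2-chlorophenyl member, 1.27 Å, about the same; the 1,3-dioxolan-2-yl member, 1.38 Å, and the benzyl member, 1.38 Å, about the same.

And does that distance go along with the barrier?

Among the five members, in every pair that differs in both, the lower barrier in electronic energy above the complex of the two partners at ωB97M-V/def2-TZVP//B3LYP-D3(BJ)/def2-SVP in the gas phase goes with the shorter O1-H1 distance at the transition state; in one further pair the barrier differs though that distance does not.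

Next comes the charge on O6. The calculation finds a charge of -0.54 e on O6 at the transition state of the benzyl member and a charge of -0.52 e on O6 at the transition state of the 2-chlorophenyl member. Beside these stand a charge of -0.55 e on O6 at the transition state of the 1,3-dioxolan-2-yl member and a charge of -0.50 e on O6 at the transition state of the 3,5-difluorophenyl member. The last member has a charge of -0.40 e on O6 at the transition state of the trifluoromethyl member.

Does that charge go along with the barrier?

Among the five members, in every pair that differs in both, the lower barrier in electronic energy above the complex of the two partners at ωB97M-V/def2-TZVP//B3LYP-D3(BJ)/def2-SVP in the gas phase goes with the less negative charge on O6 at the transition state; in one further pair the barrier differs though that charge does not.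

Now take two members on their own. The transition state of the trifluoromethyl member is early, and the three forming and breaking bonds have made 35% of their change in bond order on average at the transition state of the trifluoromethyl member. N3-H1 and O1-H1 are about equally far along at the transition state of the trifluoromethyl member. The transition state of the 1,3-dioxolan-2-yl member is central, and the three forming and breaking bonds have made 51% of their change in bond order on average at the transition state of the 1,3-dioxolan-2-yl member. N3-H1 is further along than C9-O6 at the transition state of the 1,3-dioxolan-2-yl member.

How evenly do the three bonds change in these two? The optimised structures have a synchronicity of 0.91 at the transition state of the trifluoromethyl member and a synchronicity of 0.74 at the transition state of the 1,3-dioxolan-2-yl member.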